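What could the forecaster see? The structures, the bonds that change, the level and the medium. What could it not see? Any number of the calculation. I take the same drawing and reason from it.

`C/C(=C\c1ccc([C:8](=O)[O-:3])s1)c1ccc2c(c1)C(C)(C)CCC2(C)C.[CH3:5][Cl:1]>>C/C(=C\c1ccc([C:8](=O)[O:3][CH3:5])s1)c1ccc2c(c1)C(C)(C)CCC2(C)C.[Cl-:1]`

The drawing shows a substitution of halide by a carboxylate.

I read the drawing atom by atom. C8 is the carboxylate carbon, and O3 is its charged oxygen. That group sits on a thiophene ring. The far end of the substrate carries an alkene and a ring system with four methyl groups. C5 is the methyl carbon of the chloromethane, bonded to Cl1. O3-C5 forms. C5-Cl1 breaks. The products are the methyl ester and chloride. I fix that and move on.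

Now the forecast. The forecaster pictured O3 attacking C5 opposite Cl1. It reasoned that the remote ring system was too far away to matter at the methyl carbon. It reasoned that sharing the charge between two oxygens would weaken the attack. It expected a barrier slightly above that of the thermoneutral chloride exchange at chloromethane. The forecaster reasoned that the delocalized charge would have to localize. It thought the two partners would be fairly well bound.

Then the lengths. The forecaster reasoned that an exothermic step should favour a slightly early transition state. That should leave C5-Cl1 stretched beyond its length in the reactant. O3-C5 should stay clearly longer than in the finished ester.

I carry two questions forward. How large is the barrier? How long are the two bonds at the saddle point?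

The structures and energies are those of a neural network potential named OrbMol v2. Numbers mean gas-phase electronic energy, measured from the partners' complex, save where noted.

The height comes first. The climb comes out as a barrier of 16.9 kcal/mol. The blind guess of 17.0 kcal/mol for the barrier lies 0.1 kcal/mol over the calculated value. The barrier belongs to a single starting conformer.

Now the bonds. GFN2-xTB provided charges and Wiberg bond orders. I set three bonds side by side: O3-C5 with a bond order of 0.36 at the transition state, C5-Cl1 with a bond order of 0.51 and C8-O3 with a bond order of 1.38.

I commit to the lengths one bond at a time. For the new ester link I write down an O3-C5 distance of 1.45 Å at the path's end, and beside it an O3-C5 distance of 1.99 Å in the transition state. The forecast of 1.95 Å for O3-C5 is 0.04 Å shorter than the calculated value.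

Then the bond to chlorine. I write down a C5-Cl1 distance of 1.81 Å in the path's first minimum, and beside it a C5-Cl1 distance of 2.27 Å in the transition structure. The guess of 2.14 Å for C5-Cl1 is 0.13 Å shorter than the calculated value. The potential imitates ωB97M-V with def2-TZVPD.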